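Both paths begin with the same two molecules, the nitro-substituted diene `O=[N+]([O-])/[CH:9]=[CH:7]/[CH:8]=[CH2:3]` and the dicyano alkene `N#C/[CH:2]=[CH:5]/C#N`. In the diene the nitro group stands on C9, and the chain runs from C9 through C7 and C8 to the methylene end C3. In the alkene each of the carbons C2 and C5 bears one cyano group, and the two cyano groups stand on opposite sides of the double bond.

Which bonds have to change? The list reads the same for both paths. C3-C2 forms and C9-C5 forms, and these two new bonds close a six-membered carbon ring. Inside the former diene, C3-C8 drops to a single bond and C7-C9 drops to a single bond, while C8-C7 rises to a double bond. In the former alkene, C2-C5 drops to a single bond. At the transition state the reacting atoms form a ring of six atoms on either path.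

Where, then, is the fork? It lies in the stereocentres of the ring that results. Path 1 ends at `N#C[C@H:5]1[C@H:2](C#N)[CH2:3][CH:8]=[CH:7][C@@H:9]1[N+](=O)[O-]`, path 2 at `N#C[C@@H:5]1[C@@H:2](C#N)[CH2:3][CH:8]=[CH:7][C@@H:9]1[N+](=O)[O-]`. In both drawings the carbon with the nitro group, C9, has the same configuration, whereas the two carbons with the cyano groups, C2 and C5, have the opposite configuration in one product compared with the other. The products are diastereomers, with the same connectivity throughout.

Three questions are open. How far have the new bonds come at each saddle point? How high is each barrier? How do the two products compare in energy?

The bonds come up before any energy, and a word on the measure is needed: the bond orders are of Wiberg's kind, in the IAO basis, at B3LYP-D3(BJ)/def2-SVP. As to the place of the saddle point along the way, the transition state is early in both paths. The two new bonds start from different ends of the diene, one at the methylene carbon and one at the carbon with the nitro group. Does one of them run ahead of the other? The calculation finds that at the transition state of path 2, C3-C2 and C9-C5 are about equally far along. Setting the two saddle points side by side, the two paths are about the same in the mean share of their change in bond order that the two forming bonds have made, the share of its change in bond order that C3-C2 has made, the share of its change in bond order that C9-C5 has made and the synchronicity, all at the transition state.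

Now the heights. A convention has to be fixed for them: energies are given in electronic energy at ωB97M-V/def2-TZVP//B3LYP-D3(BJ)/def2-SVP in the gas phase, unless something else is named, and a barrier is counted from the separated molecules. The barrier in electronic energy above the separated molecules at ωB97M-V/def2-TZVP//B3LYP-D3(BJ)/def2-SVP in the gas phase on path 1, 20.0 kcal/mol, and that on path 2, 19.4 kcal/mol, are about the same. Between them, the barrier in electronic energy above the separated molecules at ωB97M-V/def2-TZVP//B3LYP-D3(BJ)/def2-SVP in the gas phase of path 2 and that of path 1 lie 0.6 kcal/mol apart, which counts as about the same.

What does the method that supplied the geometries say on its own? There, the barrier in electronic energy above the separated molecules at B3LYP-D3(BJ)/def2-SVP in the gas phase on path 1, 14.0 kcal/mol, and that on path 2, 13.5 kcal/mol, are about the same.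

What lies on the far side of each saddle point? Two new carbon-carbon single bonds have been made and one carbon-carbon double bond remains in the ring. For the two diastereomers, the reaction energy in electronic energy between the separate, relaxed molecules of the two sides at ωB97M-V/def2-TZVP//B3LYP-D3(BJ)/def2-SVP in the gas phase on path 1, -44.1 kcal/mol, and that on path 2, -44.7 kcal/mol, are about the same.

One question remains, that of the verdict between the rivals. On the computed barriers, path 2 and path 1 lie too close to name a winner.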